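I take the forecaster's first look at `C[CH2:3][C:5]1(O)C(O)[C:4](=O)[CH2:2]1>>C[CH2:3][C:4](=O)C(O)[C:5](O)=[CH2:2]`. It thought of a neutral ring opening tied to a shift of the ethyl carbon.

Before I follow that thought, I read the drawing myself. The reactant holds a four-membered ring of C5, C2, C4 and a carbon that bears a hydroxyl group. C5 carries a second hydroxyl group and also the ethyl group, attached through C3. C4 is the ketone carbon. C2 is the ring methylene between C4 and C5. In the product the ring is gone and the chain is open. C3 sits on C4. C5 keeps its hydroxyl group and is doubly bonded to C2. Nothing in the drawing carries a formal charge. I commit to the bond list now. C3-C4 forms. C3-C5 breaks. C4-C2 breaks. C5-C2 rises to a double bond.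

Back to the forecaster. The forecaster reasoned that the electrons of C4-C2 would end up in the new double bond. It expected C3 to bridge C5 and C4 at the saddle point. It also expected C4 to stay partly attached to C2 at that stage.

Then the height of the barrier. The forecaster judged that a primary alkyl group would migrate poorly. It reasoned that no charge would be present to help the shift. The forecaster mistook C4-C2 for an unactivated carbon-carbon bond, though ring strain and the carbonyl group activate that bond. It reasoned that the lack of any catalyst would add to the cost. The forecaster concluded that the barrier would fall in the range of neutral carbon shifts.

Then the lengths. Both C3-C4 and C4-C2 should be long and partial at the saddle point, the forecaster reasoned. C4-C2 should be the slightly shorter of the two, since its fission should trail the approach of C3.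

Then the position. The saddle point should sit centrally between reactant and product. The forecaster reasoned that ring opening and enol formation would offset the bond changes in a balanced way.

I leave the forecast there and turn to the calculation. Height comes before anything else for me. The level is ωB97M-V/def2-TZVP//B3LYP-D3(BJ)/def2-SVP in the gas phase and the energies are given in electronic energy, unless something else is named; a barrier is counted from the minimum at the reactant end of the path. For this step the calculation gives a barrier in electronic energy above the minimum at the reactant end of the path at ωB97M-V/def2-TZVP//B3LYP-D3(BJ)/def2-SVP in the gas phase that comes to 93.8 kcal/mol. The blind forecast of 52.0 kcal/mol for the barrier in electronic energy above the minimum at the reactant end of the path at ωB97M-V/def2-TZVP//B3LYP-D3(BJ)/def2-SVP in the gas phase lies 41.8 kcal/mol under the calculated value.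

I want the balance of the two ends too. Next comes a reaction energy in electronic energy between the minima at the two ends of the path at ωB97M-V/def2-TZVP//B3LYP-D3(BJ)/def2-SVP in the gas phase that comes to 2.0 kcal/mol. The path has a single stage.

I go bond by bond now, starting with the new bond to C4. The optimised structures have a C3-C4 distance of 1.51 Å at the product end of the path and a C3-C4 distance of 1.91 Å at the transition state. The forecast of 2.12 Å for C3-C4 is 0.21 Å longer than the calculated value.

Now the ring bond on the carbonyl carbon. In the calculation it has a C4-C2 distance of 1.53 Å at the reactant end of the path and a C4-C2 distance of 1.59 Å at the transition state. The forecast of 2.05 Å for C4-C2 is 0.46 Å longer than the calculated value.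

One breaking bond remains. The computed geometry has a C3-C5 distance of 1.52 Å at the reactant end of the path and a C3-C5 distance of 2.56 Å at the transition state.

I want bond orders and charges as well. The charges are IAO charges and the bond orders are of Wiberg's kind, in the IAO basis, at B3LYP-D3(BJ)/def2-SVP. The saddle point has C3-C4 with a bond order of 0.52 at the transition state, C3-C5 with a bond order of 0.20 and C4-C2 with a bond order of 0.87. The bond between the enol carbons stands as C5-C2 with a bond order of 1.05.

I set each charge beside its reactant value. The migrating carbon and its old partner come first: the calculation has -0.24 e on C3 at the reactant end of the path and -0.32 e on C3 at the transition state. Its old partner has 0.23 e on C5 at the reactant end of the path and 0.35 e on C5 at the transition state. The carbonyl carbon has 0.37 e on C4 at the reactant end of the path and 0.31 e on C4 at the transition state. The methylene carbon has -0.32 e on C2 at the reactant end of the path and -0.31 e on C2 at the transition state.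

How far has each bond come? C3-C4 stands at 52% of its change in bond order. C3-C5 stands at 80% of its change in bond order. C4-C2 stands at 10% of its change in bond order. On average the three forming and breaking bonds stand at 47% of their change in bond order. The blind forecast that the transition state would be central holds: the saddle point is central.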